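Good morning, everyone. Open your notes at the reactant end of the path, where each molecule has exactly the bonds drawn for it. Here is the reaction as drawn: `FC(F)(F)c1ccc([N:7]=[N+:5]=[N-:8])cc1.C/[CH:1]=[CH:3]\CC#N>>C[C@H:1]1[N:7](c2ccc(C(F)(F)F)cc2)[N:5]=[N:8][C@H:3]1CC#N`. As drawn, from left to right, this step is a 1,3-dipolar cycloaddition of an azide to an alkene.

Read the left side with me. In the azide you have a chain of three nitrogens. N7 carries the benzene ring, N5 in the middle bears the formal plus charge, and N8 at the outer end bears the formal minus charge. On that benzene ring, a trifluoromethyl group stands para to N7. In the alkene, C1 and C3 share the double bond. C1 carries a methyl group, and C3 carries a methylene group that leads on to the cyano group.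

Now compare the right side. N7 must bond to C1, and N8 must bond to C3, so two bonds form: N7-C1 and N8-C3. C1-C3 drops to a single bond, and so does N7-N5. The right side shows a five-membered ring holding all three nitrogens and both alkene carbons. Check the substituents yourselves: the benzene ring stays on N7, the methyl group stays on C1, and the methylene group with its cyano group stays on C3.

You need two conventions from here on. The level is B3LYP-D3(BJ)/def2-SVP in the gas phase, the energies are given in electronic energy and a barrier is counted from the complex of the two partners, unless something else is named. Also, by bond order is meant the Wiberg bond order in the IAO basis.

Now walk along the path with me. Where does the transition state lie? The transition state is reached at 44% of the stretch of the path in which the bonds change. Put your finger on N7-C1 and N8-C3: at 44% of the stretch of the path in which the bonds change, the electronic energy at B3LYP-D3(BJ)/def2-SVP in the gas phase is 20.4 kcal/mol above the complex of the two partners, with N7-C1 at 2.18 Å (bond order 0.31), N8-C3 at 2.09 Å (0.39).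

How high is the barrier? You are looking at a 20.4 kcal/mol barrier in electronic energy above the complex of the two partners at B3LYP-D3(BJ)/def2-SVP in the gas phase. Right beside it stands a 25.1 kcal/mol barrier in electronic energy above the complex of the two partners at ωB97M-V/def2-TZVP//B3LYP-D3(BJ)/def2-SVP in the gas phase.

How far have the bond changes come at this saddle point? Judged by how far the bond changes have come at the transition state, 36% on average (under 40% early, over 60% late), the transition state is early; the per cent of the stretch says where it lies on the way, which is another measure. The path runs in one stage.

Go on with N7-C1 and N8-C3: at 77% of the stretch of the path in which the bonds change, the electronic energy at B3LYP-D3(BJ)/def2-SVP in the gas phase is 6.8 kcal/mol above the complex of the two partners, with N7-C1 at 1.86 Å (bond order 0.69), N8-C3 at 1.72 Å (0.81). The path goes on beyond the point at 77% of that stretch: the energy there is still 25.5 kcal/mol above the minimum at the product end of the path. The calculation gives a reaction energy of -18.7 kcal/mol in electronic energy between the minima at the two ends of the path at B3LYP-D3(BJ)/def2-SVP in the gas phase.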